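Let us start with what the forecaster could see, and what not. It had the drawn structures, the list of bonds that change, the method and the medium. It had no energy, no length and no bond order from the calculation.

On the board stands the reactant, `C[C-:7]1[C:6](=[CH2:8])[N@@H+:1]1C`. It is a three-membered ring made of N1, C6 and C7. N1 carries a hydrogen, a methyl group and the formal positive charge. C7 carries a methyl group and the formal negative charge. C6 is the ring carbon with the exocyclic double bond to the methylene carbon C8. The product is `C[C:7](=[C:6]=[CH2:8])[NH:1]C`, an open chain in which N1 is a neutral amine nitrogen still attached to C7, and C6 is drawn with a double bond on either side. As drawn, N1-C6 breaks and C7-C6 rises to a double bond.

Now the reasoning from the structures alone. The forecaster pictured the lone pair on C7 moving into the region between C7 and C6 as the ring bond to nitrogen stretches. The forecaster reasoned that a carbanion next to an ammonium centre makes this electron push favourable, since the two formal charges would cancel in the product. It reasoned further that the small ring with a trigonal carbon inside it is a high-energy starting point, and that opening the ring would release all of that energy at once. The forecaster thought the lobe on C7 to be well placed for overlap, so that the new pi bond would form while the old sigma bond lengthens. The methyl group on C7 was thought to destabilise the carbanion and thereby to push the barrier down further. From a strongly exothermic step out of such a starting point, the forecaster concluded that the transition state should come early, with the breaking bond stretched only somewhat beyond its starting value, and that the barrier should be low.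

We turn to the geometry of the breaking bond. The optimised structures show an N1-C6 distance of 1.49 Å at the reactant end of the path and an N1-C6 distance of 1.69 Å at the transition state. On that stretch, the forecast of 1.92 Å for N1-C6 is 0.23 Å longer than the calculated value.

Next we ask how the bonding has shifted at the saddle point, which has a single imaginary frequency of 528i cm-1. A word on conventions: bond orders are Wiberg bond orders in the IAO basis and charges are IAO charges, at B3LYP-D3(BJ)/def2-SVP. At that point we find an N1-C6 bond order of 0.63 at the transition state, together with a C7-C6 bond order of 1.50 and a C8-C6 bond order of 1.64. Counted as progress, N1-C6 has made 30% of its change in bond order. As for the course of the path, the path has a single stage. Where the saddle point lies along it: the blind forecast that the transition state would be early holds: the transition state is early.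

That leaves the energies, and here we need the convention: what follows is electronic energy at M06-2X/def2-TZVP on geometries from B3LYP-D3(BJ)/def2-SVP in the gas phase wherever nothing else is named, with each barrier counted from the minimum at the reactant end of the path. From end to end the calculation gives a reaction energy of -46.7 kcal/mol in electronic energy between the minima at the two ends of the path at M06-2X/def2-TZVP//B3LYP-D3(BJ)/def2-SVP in the gas phase. For the climb, two other methods come in before the main one. One has a barrier in electronic energy above the minimum at the reactant end of the path at B3LYP-D3(BJ)/def2-SVP in the gas phase that comes to 5.1 kcal/mol. Another has a barrier in electronic energy above the minimum at the reactant end of the path at ωB97M-V/def2-TZVP//B3LYP-D3(BJ)/def2-SVP in the gas phase that comes to 6.0 kcal/mol. The main method yields a barrier in electronic energy above the minimum at the reactant end of the path at M06-2X/def2-TZVP//B3LYP-D3(BJ)/def2-SVP in the gas phase that comes to 6.2 kcal/mol. The blind forecast of 12.0 kcal/mol for the barrier in electronic energy above the minimum at the reactant end of the path at M06-2X/def2-TZVP//B3LYP-D3(BJ)/def2-SVP in the gas phase lies 5.8 kcal/mol over the calculated value.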